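The forecaster thought at once of a shift of the Claisen type. Let us put the ether on the board as `C1CCC([C@@H:7]([C:9]#[CH:4])[O:1][CH:6]=[CH2:3])C1` and the product beside it as `C1CCC([CH:7]=[C:9]=[CH:4][CH2:3][CH:6]=[O:1])C1`, and read off what is drawn. C7 carries the cyclopentyl ring, the alkyne carbon C9 and the ether oxygen O1. O1 is joined to the vinyl carbon C6, and C6 to the methylene end C3. On the other arm, C9 is triply bonded to the terminal carbon C4. Between the two drawings, C3-C4 forms and O1-C7 breaks. C6-O1 rises to a double bond, and we have the aldehyde. C7-C9 rises to a double bond as well. C3-C6 drops to a single bond. The alkyne becomes one arm of an allene.

Now the reasoning from the structures alone. The forecaster pictured the change as passing through a ring of the six atoms, and it expected no intermediate along the way. The forecaster reasoned that the cyclopentyl group should stabilise positive character on C7 as the bond to oxygen stretches. It thought that the unsubstituted alkyne end would accept the new bond readily, so the forming distance should stay moderate. The vinyl part is bare, and the forecaster expected no extra help from that side. For the barrier, the forecaster thought of an ordinary uncatalysed aliphatic rearrangement of this type, and it expected some lowering from the alkyl group on the ether carbon and from the passage of alkyne into allene. It reasoned too that the freedom lost on closing the ring should be counted into the free energy. As for the place of the saddle point, the forecaster expected a central one.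

We turn to what the calculation has for these questions, geometry to begin with. At the saddle point the reacting atoms form a ring of six atoms, and the path has a single stage. For the new carbon-carbon contact the optimised structure has a C3-C4 distance of 2.22 Å at the transition state, on the way to a C3-C4 distance of 1.51 Å at the product end of the path. The blind forecast of 2.25 Å for C3-C4 at the transition state is 0.03 Å longer than the calculated value and counts as a hit. On the other side of the ring, the ether bond starts from an O1-C7 distance of 1.43 Å at the reactant end of the path and stands at an O1-C7 distance of 1.79 Å at the transition state. For this bond, the forecast of 1.95 Å for O1-C7 is 0.16 Å longer than the calculated value.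

Lengths are one way to ask how far the bonds have come, and bond orders are another. A word on terms before we use them: by bond order is meant the Wiberg bond order in the IAO basis, by charge the IAO charge, at B3LYP-D3(BJ)/def2-SVP. The saddle point shows a bond order of 0.32 for C3-C4 at the transition state and a bond order of 0.52 for O1-C7. Around the rest of the ring we find a bond order of 1.33 for C6-O1, a bond order of 1.30 for C7-C9 and a bond order of 1.54 for C3-C6, and the former triple bond has a bond order of 2.47 for C9-C4. Put as progress, C3-C4 has made 32% of its change in bond order, and O1-C7 has made 44% of its change in bond order. On average the two forming and breaking bonds stand at 38% of their change in bond order. On where the saddle point lies along the path, the blind forecast that the transition state would be central does not hold: this is an early transition state.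

What remains on the board is the energy. Our convention: barriers are counted from the minimum at the reactant end of the path; unless something else is named they are given in free energy (harmonic, 1 atm), in the gas phase, at ωB97M-V/def2-TZVP//B3LYP-D3(BJ)/def2-SVP. From end to end, the computed path has a reaction energy of -22.1 kcal/mol in free energy (harmonic, 1 atm) between the minima at the two ends of the path at ωB97M-V/def2-TZVP//B3LYP-D3(BJ)/def2-SVP in the gas phase. The climb to the saddle point comes out as a barrier of 30.0 kcal/mol in free energy (harmonic, 1 atm) above the minimum at the reactant end of the path at ωB97M-V/def2-TZVP//B3LYP-D3(BJ)/def2-SVP in the gas phase. Concerning that height, the blind forecast of 29.0 kcal/mol for the barrier in free energy (harmonic, 1 atm) above the minimum at the reactant end of the path at ωB97M-V/def2-TZVP//B3LYP-D3(BJ)/def2-SVP in the gas phase lies 1.0 kcal/mol under the calculated value and counts as a hit.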